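What changes at the atoms of this step, and what does its barrier say about a further step of its class? Let us begin with the drawing, `C[N+:3](=[CH2:9])[N-:2]C(=O)c1ccccc1.FC(F)(F)[C:4]#[CH:8]>>C[N:3]1[CH2:9][C:4](C(F)(F)F)=[CH:8][N:2]1C(=O)c1ccccc1`, and with the groups on and beside its reacting atoms.

As drawn, from left to right, this step is a 1,3-dipolar cycloaddition of an azomethine imine to an alkyne.

In the azomethine imine, N3 carries the formal positive charge and a methyl group, and a double bond joins it to the methylene carbon C9. Bonded to N3 is N2, which carries the formal negative charge. N2 also bears a benzoyl group, a carbonyl carbon with a phenyl ring on it. The chain C9, N3, N2 is the reacting part of this molecule, with C9 and N2 at its two ends.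

The alkyne has the triple bond C4-C8. C4 bears a trifluoromethyl group, and C8 bears a hydrogen atom.

Now join the two molecules end to end. C9 meets C4, the carbon with the trifluoromethyl group, and the new bond C9-C4 forms. N2 meets C8, the carbon with the hydrogen atom, and the new bond N2-C8 forms. C9-N3 drops to a single bond, and C4-C8 drops to a double bond. N3 and N2 carry no formal charge in the product. That product holds a five-membered ring with its two nitrogen atoms side by side.

A solvent model enters by single points alone, on the geometries optimised in the gas phase; every barrier is taken from the separated molecules; one level serves throughout, B3LYP-D3(BJ)/def2-SVP, and the energies are electronic.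

This step's barrier stands at 2.0 kcal/mol in the gas phase and at 5.3 kcal/mol in a conductor-like polarizable continuum model of acetonitrile: a change of +3.3 kcal/mol.

Across the 187 steps counted in this class, eight of ten shifts lie from +1.7 kcal/mol to +5.7 kcal/mol, around a median of +3.1 kcal/mol; this step belongs to those counted and lies within that span.

Should a further step of the class come up, its barrier in the gas phase plus 3.1 kcal/mol stands for the one in the conductor-like model of acetonitrile, in most cases within 2.6 kcal/mol, the span's greatest distance from the median; the margin is on the shift alone, not on how true the continuum model is; with 2.6 kcal/mol of margin on 3.1 kcal/mol, eight cases of ten share the sign of the shift, while its size runs from +1.7 kcal/mol to +5.7 kcal/mol.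

With this step's own numbers the rule reads 2.0 kcal/mol plus 3.1 kcal/mol, or 5.1 kcal/mol, while the conductor-like model of acetonitrile gives 5.3 kcal/mol, so that 0.2 kcal/mol lies between the two, inside the margin; the barrier in the gas phase, left as it is, lies 3.3 kcal/mol from the value computed in the conductor-like model of acetonitrile.

How often such an estimate holds was counted on some computed cases of the class; for further cases it may hold less often.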